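The forecaster thought of the separated charges on seeing `FC(F)(CO[C@@]([C@H]1CCc2c(cc(OC)c(O)c2)O1)([NH+:5]1CCCC1)[O-:3])F.c1ccc[c:1](=[O:2])[nH:4]1>>C1CCC[N:5]1[C@@]([C@@H]1Oc2c(cc(O)c(c2)OC)CC1)([OH:3])OCC(F)(F)F.c1[n:4][c:1]([OH:2])ccc1`.

What happens here is a proton relay by way of 2-pyridone which converts a zwitterionic tetrahedral adduct into the neutral form.

What must change between the two sides? The substrate bears a negative charge on O3 and a positive charge on N5, and both atoms are bonded to one carbon. In the pyridone, H4 stands on N4, and O2 is double-bonded to C1. Two bonds form, O3-H4 and H5-O2, and two break, N5-H5 and N4-H4. In the products the adduct is neutral, O3 bears the former H4, N5 bears no hydrogen, O2 bears the former H5, and N4 bears none.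

How much energy should the step release? The forecaster expected charges on nearby atoms to make the substrate very unstable. It reasoned that the alkoxide would be strongly basic even with the trifluoroethoxy group on its carbon. The forecaster thought the ammonium would be unusually acidic with two oxygens on its neighbouring carbon. Removing the charge separation should make the step strongly downhill, even with the hydroxy tautomer on the product side. The forecaster judged that this release of energy should keep the barrier down.

Where should H5 stand at the saddle point? The forecaster expected H4 to go first to the alkoxide oxygen. It reasoned that this would make O2 much more basic. H5 should then follow, and its motion should define the saddle point. The forecaster pictured H5 close to the middle and slightly nearer N5. N5 should keep H5 until O2 grows basic enough. The N5-H5 bond should be clearly stretched, and the H5-O2 distance should be only a little longer.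

Now to the calculation. Both geometries and energies were produced by OrbMol v2, which is a neural network potential. Barriers start from the minimum on the reactant side, as gas-phase electronic energy, unless noted; in that minimum the molecules form one complex.

How do the two sides compare in energy? The step comes with a -1.5 kcal/mol reaction energy between the minima at either end, with the products together as one complex. At this level, and between these minima, the step is less downhill than the forecaster expected.

How high is the saddle point? The climb comes out as a barrier of 5.2 kcal/mol. The blind forecast of 3.0 kcal/mol for the barrier ended up 2.2 kcal/mol too low. One initial conformer underlies the barrier.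

What of H4, the proton between N4 and O3? The Wiberg bond orders are those of GFN2-xTB. The reactant has N4-H4 of length 1.05 Å in the path's first minimum, and the product has O3-H4 measuring 0.99 Å at the product end of the path. The saddle point shows N4-H4 of length 1.36 Å in the transition structure and an O3-H4 distance of 1.15 Å at the saddle point. Its bonds there carry a bond order of 0.35 for N4-H4 and a bond order of 0.51 for O3-H4. The carbon-oxygen bond of the pyridone carries a bond order of 1.39 for O2-C1.

What of H5 on the side of N5? The reactant has N5-H5 of length 1.04 Å at the path's reactant end. The saddle point shows a bond order of 0.66 for N5-H5 at the transition state and an N5-H5 distance of 1.11 Å at the transition state. The forecast of 1.22 Å for N5-H5 was 0.11 Å too long.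

And H5 on the side of O2? The product has an H5-O2 distance of 1.01 Å at the product end of the path. The saddle point shows a bond order of 0.22 for H5-O2 at the saddle and an H5-O2 distance of 1.45 Å at the saddle. The forecast of 1.30 Å for H5-O2 turned out 0.15 Å too short. The potential imitates ωB97M-V/def2-TZVPD. The energy of the saddle point was lowered by three tenths of a kcal/mol, to match DFT on like steps.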